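Start with the drawing, and read off what sits on the reacting atoms: `[CH:8]#[N+:4][S-:2].C[C:3](c1ncco1)=[O:7]>>C[C@:3]1(c2ncco2)[S:2][N:4]=[CH:8][O:7]1`. As drawn, from left to right, this step is a 1,3-dipolar cycloaddition of a nitrile sulfide to a carbonyl group. In `[CH:8]#[N+:4][S-:2]` you have a chain of three heavy atoms. C8 carries one hydrogen and a triple bond to N4, N4 in the middle carries the formal positive charge, and S2 at the other end carries the formal negative charge.

And the other partner, `C[C:3](c1ncco1)=[O:7]`? Its carbonyl carbon C3 bears a methyl group and an oxazole ring, attached through the ring carbon that stands between the ring nitrogen and the ring oxygen. O7 is the carbonyl oxygen, joined to C3 by a double bond. With two carbon groups on C3, you are looking at a ketone. The bonds of the oxazole ring and the bond from C3 to the methyl group stay out of the list of changes.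

Which way round do the two molecules join? Sulfur goes to the carbonyl carbon, so S2-C3 is a new bond. The carbon end of the chain goes to the carbonyl oxygen, so C8-O7 is a new bond. That makes two bonds forming, and none breaks. O7-C3 drops to a single bond, and C8-N4 drops to a double bond.

What is new in `C[C@@:3]1(c2ncco2)[O:7][CH:8]=[N:4][S:2]1`? It has a five-membered ring of C3, S2, N4, C8 and O7, whose one double bond lies between C8 and N4. C3 now bears sulfur, oxygen, the methyl group and the oxazole ring, four different groups, and the two formal charges are gone.

Both barriers are electronic energies in the gas phase, counted from the separated molecules, on geometries from B3LYP-D3(BJ)/def2-SVP. -6.7 kcal/mol: by so much this step's barrier moves from B3LYP/def2-SVP, 9.7 kcal/mol, to B3LYP-D3(BJ)/def2-SVP, 3.0 kcal/mol. In its class, 42 steps computed alike, the same change comes to -7.5 kcal/mol in the median and to between -8.9 kcal/mol and -5.9 kcal/mol in eight of ten: this step lies inside that span. Add the class's median to a barrier at B3LYP/def2-SVP: in eight of ten or more of these steps the sum lay within 1.6 kcal/mol of the barrier at B3LYP-D3(BJ)/def2-SVP; on a next step of the class allow for as much. For this step the sum is 2.2 kcal/mol and the barrier at B3LYP-D3(BJ)/def2-SVP 3.0 kcal/mol: 0.8 kcal/mol apart, within the allowance; without the median added the miss is 6.7 kcal/mol; this step is itself among the 42 steps counted.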